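On the reacting atoms of `Fc1cc(F)cc([C:3]#[N+:8][S-:5])c1.C[C:4]#[C:9]Br>>C[c:4]1[c:3](-c2cc(F)cc(F)c2)[n:8][s:5][c:9]1Br` sit a phenyl ring with two fluorine atoms, a methyl group and a bromine atom. As drawn, from left to right, this step is a 1,3-dipolar cycloaddition of a nitrile sulfide to an alkyne.

What does the nitrile sulfide bring to the step? In `Fc1cc(F)cc([C:3]#[N+:8][S-:5])c1` three atoms make up the reacting chain: C3 is joined to N8 by a triple bond, and N8 is joined to S5 by a single bond. N8 bears the formal positive charge and S5 the formal negative charge. C3 carries the phenyl ring directly. The two fluorine atoms stand meta to that attachment, on two ring carbons that take no part in the reaction.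

What does the alkyne bring? In `C[C:4]#[C:9]Br` C4 and C9 share a triple bond. C4 bears the methyl group and C9 bears the bromine atom, and neither carbon carries a hydrogen atom.

Which bonds change? Two bonds form, and each links one molecule to the other. C3-C4 joins the carbon that bears the phenyl ring to the carbon that bears the methyl group. S5-C9 joins the sulfur atom to the carbon that bears the bromine atom. C3-N8 and C4-C9, each a triple bond as drawn in the reactants, stand as ring bonds in the product. No bond breaks.

What is new in the product? `C[c:4]1[c:3](-c2cc(F)cc(F)c2)[n:8][s:5][c:9]1Br` holds a five-membered ring of C3, C4, C9, S5 and N8, and the formal charges on N8 and S5 are gone. In this ring C3 bears the phenyl ring, C4 the methyl group, and C9 the bromine atom and S5.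

Electronic energies in the gas phase, barriers from the separated molecules; both levels on geometries from B3LYP-D3(BJ)/def2-SVP. This step's barrier reads 10.9 kcal/mol at B3LYP-D3(BJ)/def2-SVP and 12.8 kcal/mol at B3LYP-D3(BJ)/def2-TZVP, a move by +1.9 kcal/mol. That move has a median of +2.4 kcal/mol in its class (298 steps computed alike) and runs from +1.8 kcal/mol to +3.4 kcal/mol in eight of ten: this step lies inside that span. A next step of this class computed alike: its barrier at B3LYP-D3(BJ)/def2-SVP plus the class's median, give or take 1.0 kcal/mol, is what to expect at B3LYP-D3(BJ)/def2-TZVP: it held in eight of ten or more of these steps. Held against this step: the sum, 13.3 kcal/mol, lies 0.5 kcal/mol from the barrier at B3LYP-D3(BJ)/def2-TZVP, 12.8 kcal/mol: inside the allowance.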